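Question: when `[CH:7]#[N+:2][S-:6]` adds across the carbon-oxygen double bond of `[CH2:4]=[O:1]`, which of the two possible ring closures has the lower barrier, and what differs between the two transition states?

Answer: the bonds to be made join the two ends of the dipole, C7 and S6, to the two atoms of the double bond, C4 and O1, and there are two ways of pairing them. One way round is the reaction `[CH:7]#[N+:2][S-:6].[CH2:4]=[O:1]>>[CH:7]1=[N:2][S:6][O:1][CH2:4]1`, in which C7-C4 forms and S6-O1 forms. Nothing breaks outright in it: C4-O1 drops to a single bond, and C7-N2, drawn triple in the dipole, is drawn double in the ring. The carbon to dipole carbon path: this way round is one of two ways in which these two partners could add; calculation alone does not settle which way such partners take in an experiment. The other way round, the carbon to dipole sulfur path, crosses the pairing in the reaction `[CH:7]#[N+:2][S-:6].[CH2:4]=[O:1]>>[CH:7]1=[N:2][S:6][CH2:4][O:1]1`: C7-O1 forms and S6-C4 forms. Here O1-C4 drops to a single bond, and C7-N2 is again drawn double in the ring.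

The atom N2 stays bonded to C7 and S6 on both paths, so the chain of three atoms enters each ring whole. C4 and O1 likewise stay bonded to each other. Each product as drawn is a ring of five atoms with nitrogen bonded to sulfur. In `C1=NSOC1` sulfur carries oxygen and the ring holds a carbon-carbon bond; in `C1=NSCO1` sulfur carries carbon and the ring holds two carbon-oxygen bonds. Both paths start from the same two molecules and end in rings of the same size; only the pairing of the atoms differs.

Bonds and charges at the transition states need a convention: bond orders are Wiberg bond orders in the IAO basis and charges are IAO charges, at B3LYP-D3(BJ)/def2-SVP. Three things are open. How far have the new bonds come at each transition state? How high is each barrier? How is charge spread over the atoms at each transition state?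

The new bonds are the place to start. In the ring with the sulfur-oxygen link, C7-C4 stands at 42% of its change in bond order at the transition state of the carbon to dipole carbon path, and S6-O1 stands at 29% of its change in bond order. In the ring with the two carbon-oxygen bonds, C7-O1 stands at 27% of its change in bond order at the transition state of the carbon to dipole sulfur path, and S6-C4 stands at 35% of its change in bond order. As for where the two saddle points lie on their paths, the transition state is early in both paths.

Next comes the height of each transition state. The level is ωB97M-V/def2-TZVP//B3LYP-D3(BJ)/def2-SVP in the gas phase and the energies are given in electronic energy, unless something else is named; a barrier is counted from the separated molecules. In the calculation, going from the carbon to dipole carbon path to the carbon to dipole sulfur path lowers the barrier in electronic energy above the separated molecules at ωB97M-V/def2-TZVP//B3LYP-D3(BJ)/def2-SVP in the gas phase by 10.8 kcal/mol, from 14.3 kcal/mol to 3.5 kcal/mol. The carbon to dipole sulfur path is favoured over the carbon to dipole carbon path, of the paths computed. The same two transition states have a second pair of barriers: the barrier in electronic energy above the separated molecules at B3LYP-D3(BJ)/def2-SVP in the gas phase on the carbon to dipole sulfur path, 1.5 kcal/mol, is lower than that on the carbon to dipole carbon path, 9.6 kcal/mol. For the two rings themselves, the reaction energy in electronic energy between the separate, relaxed molecules of the two sides at ωB97M-V/def2-TZVP//B3LYP-D3(BJ)/def2-SVP in the gas phase on the carbon to dipole sulfur path, -46.2 kcal/mol, is lower than that on the carbon to dipole carbon path, -32.3 kcal/mol.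

What differs between the two transition states themselves? The two atoms that come from `[CH2:4]=[O:1]` are the place to begin. The path to `[CH:7]1=[N:2][S:6][O:1][CH2:4]1` shows a charge of 0.04 e on C4 at the transition state of the carbon to dipole carbon path and a charge of -0.42 e on O1. The path to `[CH:7]1=[N:2][S:6][CH2:4][O:1]1` shows a charge of 0.05 e on C4 at the transition state of the carbon to dipole sulfur path and a charge of -0.41 e on O1. Now the two ends of the dipole, carbon and then sulfur. At the carbon end, the charge on C7 at the transition state of the carbon to dipole sulfur path, 0.08 e, is more positive than that at the transition state of the carbon to dipole carbon path, -0.06 e. At the sulfur end, the charge on S6 at the transition state of the carbon to dipole carbon path, 0.23 e, is more positive than that at the transition state of the carbon to dipole sulfur path, 0.01 e. Does the charge on S6 go along with the barrier here?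

In this pair the lower barrier in electronic energy above the separated molecules at ωB97M-V/def2-TZVP//B3LYP-D3(BJ)/def2-SVP in the gas phase goes with the less positive charge on S6 at the transition state.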